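I begin with what the forecaster could see. It had no number from the calculation. It had the structures, the bonds that change, the level and the medium. Here is the step as drawn: `C=C(C)/[N:9]=[CH:5]/C>>C=C(C)/[NH+:9]=[C-:5]/C`.

I read it off. On the left, N9 and C5 share a double bond and H5 sits on C5. On the right, the former H5 sits on N9, N9 bears a formal plus charge and C5 bears a formal minus charge. N9-H5 forms and C5-H5 breaks. One hydrogen passes between two neighbouring atoms. The methyl group stays on C5. The group with the methylene end stays on N9.

Now the forecast, one step at a time. The forecaster pictured a tight three-centre transition state. It expected the hydrogen to bridge the two atoms of a short bond. It reasoned that the hydrogen would have to sit far outside the line of either bond. It judged such bent partial bonds to be costly. The forecaster thought the product would be a high-energy species with separated charges. It expected the substituents to do little to help. It concluded that the barrier should stand clearly above the product.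

The forecaster then turned to the lengths. It expected C5-H5 to be stretched beyond its resting length. It expected N9-H5 to be nearly as short. The hydrogen should sit almost symmetrically between the two atoms. The forecaster reasoned that a strongly endothermic step should have a transition state like the product. It concluded that the transition state should be late.

I turn to the calculation now and take one item at a time. The level is M06-2X/def2-TZVP//B3LYP-D3(BJ)/def2-SVP in the gas phase and the energies are given in electronic energy, unless something else is named; a barrier is counted from the minimum at the reactant end of the path. I ask what separates the two ends of the path. The step carries a 32.1 kcal/mol reaction energy in electronic energy between the minima at the two ends of the path at M06-2X/def2-TZVP//B3LYP-D3(BJ)/def2-SVP in the gas phase. How high is the saddle point? With the saddle point and the minima on both sides kept as optimised at B3LYP-D3(BJ)/def2-SVP, the barrier in electronic energy above the minimum at the reactant end of the path in the gas phase comes to 92.9 kcal/mol at B3LYP-D3(BJ)/def2-SVP, 88.1 kcal/mol at ωB97M-V/def2-TZVP and 89.8 kcal/mol at M06-2X/def2-TZVP. The blind forecast of 72.0 kcal/mol for the barrier in electronic energy above the minimum at the reactant end of the path at M06-2X/def2-TZVP//B3LYP-D3(BJ)/def2-SVP in the gas phase lies 17.8 kcal/mol under the calculated value.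

Next the geometry. I take the bond that breaks. In the calculation C5-H5 shows a C5-H5 distance of 1.11 Å at the reactant end of the path and a C5-H5 distance of 1.32 Å at the transition state. The forecast of 1.32 Å for C5-H5 is exactly the calculated value and counts as a hit.

Now the bond that forms. The optimised structure has an N9-H5 distance of 1.04 Å at the product end of the path and an N9-H5 distance of 1.25 Å at the transition state. On this distance, the forecast of 1.30 Å for N9-H5 is 0.05 Å longer than the calculated value and counts as a hit.

How does the path run? Along the path the bonds change in one stage.

I want the electrons next. By bond order is meant the Wiberg bond order in the IAO basis, by charge the IAO charge, at B3LYP-D3(BJ)/def2-SVP. C5 holds 0.04 e on C5 at the reactant end of the path and -0.15 e on C5 at the transition state. H5 holds 0.09 e on H5 at the reactant end of the path and 0.24 e on H5 at the transition state. N9 holds -0.27 e on N9 at the reactant end of the path and -0.27 e on N9 at the transition state.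

Now the bond orders. The two changing bonds carry an N9-H5 bond order of 0.45 and a C5-H5 bond order of 0.45. How far have they come? N9-H5 has made 50% of its change in bond order, and C5-H5 has made 55% of its change in bond order. The two forming and breaking bonds have made 53% of their change in bond order on average. The blind forecast that the transition state would be late does not hold: this is a central transition state.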